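What happens to each of these two molecules in this step, atom by atom?

Take the drawing and look at which groups sit on the reacting atoms: `CC(=O)[N-:8]/[N+:7](C)=[N:4]/C.C=CC[CH:6]=[CH2:1]>>C=CC[C@@H:6]1[N:4](C)[N:7](C)[N:8](C(C)=O)[CH2:1]1`.

The step drawn here, read from left to right, is a 1,3-dipolar cycloaddition of an azimine to an alkene.

The azimine is an open chain of three nitrogens. N8, at one end, carries the acetyl group and the formal negative charge. N7, in the middle, carries a methyl group and the formal positive charge. N4, at the other end, carries a methyl group and is joined to N7 by a double bond. The other molecule is a five-carbon diene, and of its two carbon-carbon double bonds, the one that reacts is C6-C1. C1 is a methylene end with no substituent, and C6 carries the allyl group.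

The product side holds one molecule, a five-membered ring of three nitrogens and two carbons. Two bonds form between the partners: N4-C6 forms, joining the methylated nitrogen end to the allyl-bearing carbon, and N8-C1 forms, joining the acetylated nitrogen end to the methylene carbon. Inside the azimine, N4-N7 drops to a single bond. Inside the diene, C6-C1 drops to a single bond. The formal charges on N7 and N8 are gone in the product as drawn, and C6 is a stereocentre there.

Everything here is at B3LYP-D3(BJ)/def2-SVP in the gas phase, the geometries and harmonic frequencies too; for both reaction energies the reactant side's energy is taken off the product side's: a difference between the separate, relaxed molecules of the two sides; in this class two molecules become one; each species counts as an ideal gas at 1 atm, 298.15 K. This step's reaction energy: -44.8 kcal/mol in electronic energy, -26.4 kcal/mol in free energy; the correction is +18.4 kcal/mol. The entropy term alone comes to +14.8 kcal/mol: the product is one molecule where two moved and turned freely, and that motion is now vibration; zero-point energy and thermal enthalpy make up the other +3.6 kcal/mol of the correction. Taking every class together, over 22,021 computed steps in which two molecules become one, none larger than 28 non-hydrogen atoms, the median correction is +18.1 kcal/mol, four in five from +16.1 kcal/mol to +19.7 kcal/mol; a step of an unknown class can go by this: add 18.1 kcal/mol to its electronic reaction energy, give or take 2.0 kcal/mol. That margin comes from the classes counted, most of them cycloadditions, and does not hold for every class: many steps that join two molecules add only about 15 kcal/mol. In this one class 232 steps are counted: median correction +19.0 kcal/mol, four fifths of them between +17.4 kcal/mol and +19.8 kcal/mol; the step told here stands inside that range. To estimate the reaction energy in free energy of a further step of this class, add 19.0 kcal/mol to its electronic reaction energy and allow 1.6 kcal/mol, as far as that range reaches from the median; the margins told here describe the correction's spread, not the reaction energy's accuracy. For this step the coarser estimate is -26.7 kcal/mol, the computed value -26.4 kcal/mol: 0.3 kcal/mol away, inside the coarser rule's margin of 2.0 kcal/mol. The class's rule yields -44.8 kcal/mol plus 19.0 kcal/mol, that is -25.8 kcal/mol, and leaves 0.6 kcal/mol to the computed -26.4 kcal/mol: inside the class's margin of 1.6 kcal/mol; on this step the rule by the count of molecules is the closer of the two.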